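`[N:3]1(C)[C@@H]2C[C@@H](C[C@H](OC(=O)c3cc(F)cc(c3)F)C2)C1.[CH3:2][Br:4]`

The bonds at stake, N3-C2 and C2-Br4, are read off the reaction as drawn: `[N:3]1(C)[C@@H]2C[C@@H](C[C@H](OC(=O)c3cc(F)cc(c3)F)C2)C1.[CH3:2][Br:4]>>[CH3:2][N+:3]1(C)[C@H]2C[C@@H](OC(c3cc(F)cc(F)c3)=O)C[C@H](C2)C1.[Br-:4]`. N3-C2 forms and C2-Br4 breaks. In kind, the step is a substitution of halide by a tertiary amine. On the left, N3 is a ring nitrogen with three carbon neighbours: its methyl group and two ring carbons. C2 is the methyl carbon of the bromomethane, bonded to three hydrogens and to Br4. An ester group carrying a difluorophenyl ring stands on a ring carbon that is not bonded to N3, and no atom of that group belongs to either changing bond. On the right, N3 has four carbon neighbours and a formal positive charge, and Br4 is a bromide ion. The left side is thus a neutral pair, and the right side a cation and an anion. How long are the two bonds at the saddle point, and what bond orders do they have there? For comparison, the optimised structures have C2-Br4 of length 1.94 Å at the reactant end of the path and N3-C2 measuring 1.50 Å at the product end of the path. The saddle point shows N3-C2 measuring 1.93 Å and C2-Br4 at 2.49 Å in the transition structure. Throughout, Wiberg bond orders and charges stem from GFN2-xTB. The two bonds at this geometry have an N3-C2 bond order of 0.41 in the transition state and a C2-Br4 bond order of 0.53. Which partner gives up charge, and which takes it up? In the calculation, the substrate has given up charge at the transition state, and the bromomethane has taken up charge at the transition state. How high is this saddle point? A neural network potential named OrbMol v2 produced both energies and geometries. Here, the scale is gas-phase electronic energy, from the two partners' complex, save where noted. The computation returns a barrier of 25.0 kcal/mol. One starting conformer lies behind the barrier. The potential approximates ωB97M-V/def2-TZVPD.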